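Notes to self on a matched pair. The cyclopentyl member: `C[C:1]#[CH:5].C1CCC([S:9][OH:2])C1>>C[C:1](=[CH2:5])[S@:9](C1CCCC1)=[O:2]` The acetoxymethyl member: `C[C:1]#[CH:5].CC(=O)OC[S:9][OH:2]>>CC(=O)OC[S@@:9]([C:1](C)=[CH2:5])=[O:2]`

Read from left to right, both reactions drawn here are of one class: each is a syn addition of a sulfenic acid to an alkyne over five centres, giving the vinyl sulfoxide.

The single change: the group on S9 is a cyclopentyl ring in the cyclopentyl member and an acetoxymethyl group in the acetoxymethyl member. That group sits directly on S9, an atom that gains a bond, and its own bonds are drawn alike on both sides of the arrow. The cyclopentyl ring is a saturated ring of five carbons. In the acetoxymethyl group, a methylene carbon links S9 to the oxygen of an acetate ester.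

The alkyne is propyne in both members, `[CH:5]#[C:1]C`: C5 is the terminal carbon with its hydrogen, and C1 is the internal carbon with the methyl group. The other molecule is a sulfenic acid, `[OH:2][S:9]C1CCCC1` in the cyclopentyl member and `CC(=O)OC[S:9][OH:2]` in the acetoxymethyl member, with S9 bonded to its group and to O2, and O2 bonded to H2.

In both members, O2-H2 breaks, C5-H2 forms and C1-S9 forms. The triple bond C5-C1 ends up as a double bond, and O2 stays on S9 as the sulfoxide oxygen, with S9-O2 going from a single to a double bond as drawn. C5 is now a terminal methylene, and C1 carries the methyl group and S9. The products are the vinyl sulfoxides `C=C(C)[S@@](=O)C1CCCC1` and `C=C(C)[S@@](=O)COC(C)=O`.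

No structure is optimised anew in the solvent model: the geometries are the gas-phase ones; the kind of energy and the level stay the same throughout: electronic energy, at B3LYP-D3(BJ)/def2-SVP; the two barriers have the same kind of zero: the separated molecules; at 1.0 kcal/mol or less a gap counts as too close to call.

In the gas phase the calculation gives 7.5 kcal/mol for the cyclopentyl member and 13.6 kcal/mol for the acetoxymethyl member: the cyclopentyl member has the lower barrier, by 6.1 kcal/mol.

For the cyclopentyl member the barrier in a conductor-like polarizable continuum model of acetonitrile is 10.2 kcal/mol, for the acetoxymethyl member it is 14.0 kcal/mol; between the two lies a gap of 3.8 kcal/mol, the cyclopentyl member being the lower.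

With the change of medium the cyclopentyl member's barrier moves by +2.7 kcal/mol and the acetoxymethyl member's by +0.4 kcal/mol; the acetoxymethyl member's barrier less the cyclopentyl member's makes a gap of +6.1 kcal/mol before the change and of +3.8 kcal/mol after, a move of 2.3 kcal/mol.

With 274 pairs of 197 reactions of this class counted, a barrier's move has a median size of 3.0 kcal/mol, a gap's move one of 0.3 kcal/mol, and eight of ten gaps move by no more than 0.8 kcal/mol; taken over the 119 pairs whose gap is called in the gas phase: the same order in the conductor-like model of acetonitrile in 99, the other order in none, too close to call in 20; this pair is one of those counted.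

As for a further pair of this class, the estimate of the gap in the conductor-like model of acetonitrile is the gap in the gas phase, to within 0.8 kcal/mol in eight cases of ten; against a gap's 0.3 kcal/mol, a barrier's own median move is 3.0 kcal/mol: twice as much or more; how true the continuum model is lies outside these numbers.

For this pair the gap's move is 2.3 kcal/mol: beyond the 0.8 kcal/mol that covers eight cases of ten; and the order stands: the lower barrier is the cyclopentyl member's in the gas phase and in the conductor-like model of acetonitrile.

How often such an estimate holds was counted on some computed cases of the class; for further cases it may hold less often.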